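What can be read off the drawing before any number is asked for? The reactant is `C[CH2:2][CH2:1][O:3][C:7](N)=[O:8]`. C1 is a methylene carbon bonded to the ester oxygen O3. Its neighbour C2 bears a methyl group and the hydrogen H2. O3 is bonded to C7, which also bears an amino group and the doubly bonded oxygen O8. The products are `C[CH:2]=[CH2:1]` and `N[C:7]([OH:8])=[O:3]`.

Which bonds must change to get there? O8-H2 forms. C2-H2 breaks, and C1-O3 breaks. C2-C1 and C7-O3 rise to double bonds, and C7-O8 drops to a single bond. Counting C1, C2, H2, O8, C7 and O3, the reacting atoms form a ring of six atoms.

What would one expect from the structures alone? The forecaster reasoned that the amino group on C7 would make O8 a better acceptor for H2 and would help the leaving fragment. It thought that the primary carbon C1 would give the loosening of C1-O3 no strong aid, and that the absence of any solvent should keep the barrier high. The forecaster held that the amino group would nevertheless put the barrier a little below that of a plain alkyl ester. On timing, the forecaster pictured the hydrogen as one light atom moving between two heavy atoms, so it expected C2-H2 to change before O8-H2. The forecaster assumed that bringing O8 close to H2 would require a product-like geometry, so the transition state should be late. It expected a smooth passage over one saddle point, with no resting place on the way.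

What has to be fixed before any energy or bond order can be trusted with a meaning? For the energies, the level is B3LYP-D3(BJ)/def2-SVP in the gas phase and the energies are given in electronic energy, unless something else is named; a barrier is counted from the minimum at the reactant end of the path. For the bonds, the bond orders are of Wiberg's kind, in the IAO basis and the charges are IAO charges.

Where do H2 and O3 stand on the reactant side of the climb, and what has been paid there? The calculation finds that 25% into the stretch of the path in which the bonds change, the electronic energy at B3LYP-D3(BJ)/def2-SVP in the gas phase stands at 32.5 kcal/mol above the minimum at the reactant end of the path; O8-H2 is 1.66 Å long (bond order 0.09), C2-H2 is 1.11 Å long (0.81), C1-O3 is 1.74 Å long (0.76).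

How high is the top? The calculation gives a barrier of 47.6 kcal/mol in electronic energy above the minimum at the reactant end of the path at B3LYP-D3(BJ)/def2-SVP in the gas phase. A second level on the same geometries gives a barrier of 51.1 kcal/mol in electronic energy above the minimum at the reactant end of the path at ωB97M-V/def2-TZVP//B3LYP-D3(BJ)/def2-SVP in the gas phase. On the height, the blind forecast of 45.0 kcal/mol for the barrier in electronic energy above the minimum at the reactant end of the path at B3LYP-D3(BJ)/def2-SVP in the gas phase came out 2.6 kcal/mol too low.

Where along the bond changes does that top lie? According to the calculation, the transition state comes at 55% of the stretch of the path in which the bonds change. On its position, the blind forecast that the transition state would be late does not hold: judged by how far the bond changes have come, the transition state is central.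

Can the three bonds that form or break be told apart at that point? For the two breaking bonds the calculation says that at the transition state, C1-O3 and C2-H2 are about equally far along. On the sequence of the two bonds to hydrogen, the blind forecast that C2-H2 would change before O8-H2 along the path stays open: the calculation does not settle it.

What remains to be looked at beyond the top? The thing to check is which oxygen or carbon holds H2, and how distant O3 is from C1. The calculation finds that 74% into the stretch of the path in which the bonds change, the electronic energy at B3LYP-D3(BJ)/def2-SVP in the gas phase stands at 37.4 kcal/mol above the minimum at the reactant end of the path; O8-H2 is 1.02 Å long (bond order 0.69), C2-H2 is 1.67 Å long (0.13), C1-O3 is 2.07 Å long (0.14).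

Is there any resting place between the two ends? On the shape of the path, the blind forecast that the path would run in one stage holds: the path has a single stage.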